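Look at the drawn structures with me, starting with the reactant `C[C:5](=O)[C:4](C)(C)/[C:6](O)=[CH:2]\C`. What sits on the reacting atoms? C4 carries two methyl groups, the acetyl carbon C5 and the enol carbon C6, so it has four carbon neighbours. C6 bears the hydroxyl group and is drawn with a double bond to C2. C2 has one hydrogen and one methyl group. C5 is the carbonyl carbon of the acetyl group, with its own methyl group.

Now the product, `C[C:5](=O)[C@H:2](C)[C:6](O)=[C:4](C)C`. The acetyl group has moved. C5-C2 forms. C4-C5 breaks. C4-C6 rises to a double bond, and C6-C2 drops to a single bond. The four atoms C5, C4, C6 and C2 make up the ring of reacting atoms at the transition state.

What would you say from the structures alone? A forecaster who saw only these drawings reasoned as follows. The forecaster argued that the bond from the quaternary carbon to the acyl carbon should give way readily. It reasoned that the acyl carbon could lean on its own carbonyl oxygen and on the enol pi system, so the cleavage was expected to run ahead of the bond making. The forecaster pictured the acetyl group drifting over the enol, and it expected the new bond to tighten only afterwards. The path should then run in two stages with a flat region between them. The forecaster thought the product should lie below the reactant, and it reasoned that the transition state would be dominated by the stretching of the old bond, so the transition state was expected to be early. The forecaster judged that a thermal shift of a carbon group across a short allylic unit would be costly, and it expected no help from the medium, so the barrier should be high.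

Now let us walk the path. Two conventions before any number. On energies, barriers are counted from the minimum at the reactant end of the path; unless something else is named they are given in electronic energy, in the gas phase, at B3LYP-D3(BJ)/def2-SVP. On bonding, the bond orders are of Wiberg's kind, in the IAO basis.

Where do the atoms stand near the reactant end? Keep your eye on the acetyl carbon and its two partners: 4% into the stretch of the path in which the bonds change, the electronic energy at B3LYP-D3(BJ)/def2-SVP in the gas phase stands at 16.9 kcal/mol above the minimum at the reactant end of the path; C5-C2 is 2.52 Å long (bond order 0.08), C4-C5 is 1.61 Å long (0.87).

Next, where is the top? In the calculation, the transition state comes at 48% of the stretch of the path in which the bonds change. On its position, the blind forecast that the transition state would be early does not hold: judged by how far the bond changes have come, the transition state is central.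

How high is it? The summit corresponds to a barrier in electronic energy above the minimum at the reactant end of the path at B3LYP-D3(BJ)/def2-SVP in the gas phase that comes to 48.9 kcal/mol. A single-point energy on the same geometries yields a barrier in electronic energy above the minimum at the reactant end of the path at ωB97M-V/def2-TZVP//B3LYP-D3(BJ)/def2-SVP in the gas phase that comes to 54.4 kcal/mol. As for the height, the blind forecast of 37.0 kcal/mol for the barrier in electronic energy above the minimum at the reactant end of the path at B3LYP-D3(BJ)/def2-SVP in the gas phase lies 11.9 kcal/mol under the calculated value.

Now go past the top and look again at the same two distances around C5: 75% into the stretch of the path in which the bonds change, the electronic energy at B3LYP-D3(BJ)/def2-SVP in the gas phase stands at 29.4 kcal/mol above the minimum at the reactant end of the path; C5-C2 is 1.77 Å long (bond order 0.78), C4-C5 is 2.29 Å long (0.15).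

Does the path pause anywhere? The blind forecast that the path would run in two stages does not hold: the path has a single stage.

That leaves the sequence of the two bonds at C5. For the old bond, C4-C5 is half changed at 46% of the stretch of the path in which the bonds change, and for the new one, C5-C2 is half changed at 52% of that stretch. The blind forecast that C4-C5 would change before C5-C2 along the path has the numbers leaning in its favour: they put C4-C5 ahead, though not by enough on every measure for a firm call.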